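The drawing shows which atoms are in play: `c1cc(C2OCCO2)c[n:1]c1.[CH2:4]1[O:2][O:6]1>>c1cc(C2OCCO2)c[n+:1]([O-:2])c1.[CH2:4]=[O:6]`. N1 is the ring nitrogen of the pyridine. An unsubstituted ring carbon stands on each side of it, and the next ring carbon along one side carries the substituent. That substituent is a five-membered ring with two oxygens, joined to the pyridine through the carbon between those oxygens. The partner is a three-membered ring of one carbon and two oxygens. In it, O2 is bonded to O6 and to C4, and O6 is bonded to C4. N1-O2 forms, O2-O6 breaks and O2-C4 breaks, while O6-C4 rises to a double bond. The step drawn here, read from left to right, is an oxidation of a pyridine at nitrogen to its N-oxide by a dioxirane.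

How high is the barrier of this step? A sceptic asks what that question has to specify. Which kind of energy is meant, at which level of theory, in which medium, and how far does the figure move with each choice?

What follows is electronic energy at ωB97M-V/def2-TZVP on geometries from B3LYP-D3(BJ)/def2-SVP in the gas phase, with each barrier counted from the separated molecules, wherever nothing else is named. On that footing the step has a 20.1 kcal/mol barrier above the separated molecules, in electronic energy at ωB97M-V/def2-TZVP//B3LYP-D3(BJ)/def2-SVP in the gas phase.

Zero-point energy is the energy that a molecule's vibrations retain in their lowest quantum state. With that term included, the step has a 20.0 kcal/mol barrier above the separated molecules, in electronic energy with zero-point energy at ωB97M-V/def2-TZVP//B3LYP-D3(BJ)/def2-SVP in the gas phase. What of enthalpy? The calculation gives a 19.9 kcal/mol barrier above the separated molecules, in enthalpy at ωB97M-V/def2-TZVP//B3LYP-D3(BJ)/def2-SVP in the gas phase. Free energy is the next thing to check, and the step then has a 30.3 kcal/mol barrier above the separated molecules, in free energy (harmonic, 1 atm) at ωB97M-V/def2-TZVP//B3LYP-D3(BJ)/def2-SVP in the gas phase. A change of standard state yields a 28.4 kcal/mol barrier above the separated molecules, in free energy (harmonic, 1 M) at ωB97M-V/def2-TZVP//B3LYP-D3(BJ)/def2-SVP in the gas phase. How are the low modes handled? Treating them after Grimme brings a 31.4 kcal/mol barrier above the separated molecules, in free energy (low modes after Grimme, 1 atm) at ωB97M-V/def2-TZVP//B3LYP-D3(BJ)/def2-SVP in the gas phase. With the same treatment and the other standard state, the step shows a 29.5 kcal/mol barrier above the separated molecules, in free energy (low modes after Grimme, 1 M) at ωB97M-V/def2-TZVP//B3LYP-D3(BJ)/def2-SVP in the gas phase.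

Does the electronic method matter too? The test is to hold the structures fixed and change only the method. Keeping the structures of the saddle point and of the minima on both sides as B3LYP-D3(BJ)/def2-SVP gave them, the barrier in electronic energy above the separated molecules in the gas phase is 9.6 kcal/mol at B3LYP-D3(BJ)/def2-SVP, 9.7 kcal/mol at B3LYP-D3(BJ)/6-31G(d), 9.7 kcal/mol at B3LYP-D3(BJ)/def2-TZVP, 20.7 kcal/mol at M06-2X/6-311+G(d,p) and 20.1 kcal/mol at ωB97M-V/def2-TZVP. Set against the geometry's own level, from B3LYP-D3(BJ)/def2-SVP to B3LYP-D3(BJ)/6-31G(d)//B3LYP-D3(BJ)/def2-SVP the barrier, counted from the separated molecules, moves by 0.1 kcal/mol: the two values count as about the same; both barriers are in electronic energy in the gas phase. Likewise, from B3LYP-D3(BJ)/def2-SVP to B3LYP-D3(BJ)/def2-TZVP//B3LYP-D3(BJ)/def2-SVP the barrier, counted from the separated molecules, moves by 0.1 kcal/mol: the two values count as about the same; both barriers are in electronic energy in the gas phase. In the third comparison, from B3LYP-D3(BJ)/def2-SVP to M06-2X/6-311+G(d,p)//B3LYP-D3(BJ)/def2-SVP the barrier, counted from the separated molecules, rises by 11.1 kcal/mol; both barriers are in electronic energy in the gas phase.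

One question remains about the barrier: what happens once a continuum surrounds the molecules? For acetonitrile, at B3LYP-D3(BJ)/def2-SVP, in electronic energy, a conductor-like polarizable continuum model of acetonitrile in place of the gas phase lowers the barrier, counted from the separated molecules, by 9.1 kcal/mol. With the second model, at B3LYP-D3(BJ)/def2-SVP, in electronic energy, the SMD (solvation model based on density) continuum model of acetonitrile in place of the gas phase lowers the barrier, counted from the separated molecules, by 6.8 kcal/mol. Toluene is the other medium to examine, and at B3LYP-D3(BJ)/def2-SVP, in electronic energy, a conductor-like polarizable continuum model of toluene in place of the gas phase lowers the barrier, counted from the separated molecules, by 4.7 kcal/mol. Its second model completes the set: at B3LYP-D3(BJ)/def2-SVP, in electronic energy, the SMD (solvation model based on density) continuum model of toluene in place of the gas phase lowers the barrier, counted from the separated molecules, by 3.8 kcal/mol.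

Where does the step lead?

The path shows a reaction energy that comes to -36.1 kcal/mol between the minima at the two ends of the path, in electronic energy at B3LYP-D3(BJ)/def2-SVP in the gas phase.

The path has a reaction energy that comes to -29.6 kcal/mol between the minima at the two ends of the path, in electronic energy at ωB97M-V/def2-TZVP//B3LYP-D3(BJ)/def2-SVP in the gas phase.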